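What sits at the reacting atoms of `CC(=O)/[CH:5]=[CH:2]/[CH2:4][S@@:3](C)=[O:6]`? C5 carries an acetyl group and is double-bonded to C2. C4 is a methylene carbon between C2 and S3, and S3 is a stereocentre bearing a methyl group and O6.

What does this molecule become? In `CC(=O)[C@@H:5]([CH:2]=[CH2:4])[O:6][S:3]C`, C5 is a stereocentre bearing one hydrogen, the acetyl group, a vinyl group made of C2 and C4, and O6, which links it to S3 in a sulfenate ester.

The step drawn here, read from left to right, is a [2,3]-sigmatropic rearrangement of an allylic sulfoxide or selenoxide (the Mislow-Evans type).

Which bonds change? C5-O6 forms and C4-S3 breaks. C5-C2 drops to a single bond, C2-C4 rises to a double bond, and S3-O6 drops to a single bond.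

What shape do the reacting atoms take at the saddle point? They form a ring of five atoms, and the transition state is s-cis: the oxygen of the carbonyl group on C5 stands on the same side of its bond to C5 as the double bond C5-C2.

The level is B3LYP-D3(BJ)/def2-SVP throughout, and the kind of energy is electronic; a barrier is counted from the reactant at its lowest located minimum; nothing was optimised in a solvent model: the gas-phase geometries are kept, and the energy in such a model is computed on them as they are.

This step's barrier stands at 11.8 kcal/mol in the gas phase and at 13.9 kcal/mol in a conductor-like polarizable continuum model of toluene: a change of +2.1 kcal/mol.

With 157 steps of this class counted, the median shift of the barrier is +1.5 kcal/mol; eight of ten lie between +1.0 kcal/mol and +1.8 kcal/mol; this step is one of the counted; it lies above that span.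

Should a further step of the class come up, the class's rule gives that step's barrier in the conductor-like model of toluene as the one in the gas phase plus 1.5 kcal/mol, the margin being 0.5 kcal/mol, the farthest that the span runs from its median; the margin is on the shift alone, not on how true the continuum model is.

With this step's own numbers the rule reads 11.8 kcal/mol plus 1.5 kcal/mol, or 13.3 kcal/mol, beside 13.9 kcal/mol computed in the conductor-like model of toluene, so that 0.6 kcal/mol lies between the two, outside the margin; had nothing been added, 2.1 kcal/mol would lie between the two. On the same geometries the more reliable ωB97M-V/def2-TZVP gives this step a gas-phase barrier of 25.9 kcal/mol.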